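`Fc1c(F)c(F)c([S@:8](=[O:1])[S:6][CH:5]2CCCC2)c(F)c1F`

S8 of the thiosulfinate carries three groups as drawn: the double-bonded oxygen O1, a pentafluorophenyl ring and the second sulfur, S6. The two ring carbons next to the one on S8 each bear a fluorine, and the other three carbons of that aryl ring bear fluorine as well, five fluorines in all. S8 is a stereocentre in the reactant as drawn. S6 has two neighbours, S8 and C5. C5 is a carbon of a cyclopentane ring, and beside S6 it bears the hydrogen H5 and two ring methylene groups. The reaction as drawn is `Fc1c(F)c(F)c([S@:8](=[O:1])[S:6][CH:5]2CCCC2)c(F)c1F>>Fc1c(F)c(F)c([S:8][OH:1])c(F)c1F.C1CC[C:5](=[S:6])C1`. As drawn, from left to right, this step is a syn elimination of a thiosulfinate over five centres, giving a thiocarbonyl compound and a sulfenic acid. O1 and C5 are linked through the two sulfurs, S8 and S6, and H5 passes from C5 to O1. Two bonds break, H5-C5 and S6-S8, and one forms, H5-O1. S8-O1 drops to a single bond, and C5-S6 rises to a double bond. At the saddle point the reacting atoms O1, S8, S6, C5 and H5 form a ring of five atoms. Out of one molecule come two: the sulfenic acid `[OH:1][S:8]c1c(F)c(F)c(F)c(F)c1F`, whose S8 now bears the aryl ring and a hydroxyl group, and the thiocarbonyl compound `[S:6]=[C:5]1CCCC1`, whose C5 now bears no hydrogen. Both barriers are electronic energies in the gas phase, counted from the reactant at its lowest located minimum, on geometries from B3LYP-D3(BJ)/def2-SVP. Between B3LYP-D3(BJ)/def2-SVP and ωB97M-V/def2-TZVP this step's barrier moves by +12.7 kcal/mol: from 14.3 kcal/mol to 27.0 kcal/mol. The moves of 96 steps computed alike in its class have the median +10.6 kcal/mol; eight of ten of those steps lie between +9.5 kcal/mol and +11.8 kcal/mol: this step lies over the upper end of that span. On a next step computed alike the B3LYP-D3(BJ)/def2-SVP barrier and the class's median together estimate the barrier that ωB97M-V/def2-TZVP would give, allowance 1.2 kcal/mol: eight of ten or more of the steps counted came within the allowance. The bare distance between this step's two barriers is 12.7 kcal/mol; adding the median gives 24.9 kcal/mol and leaves 2.1 kcal/mol: outside the allowance. This step is not among the 96 steps counted.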